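On seeing `CC/[CH:5]=[N+:8](\C)[CH2-:3].C[C:7](C)=[CH2:6]>>CC[C@H:5]1[N:8](C)[CH2:3][CH2:6][C:7]1(C)C`, the forecaster reasoned that the step should be strongly exothermic. As drawn, from left to right, this step is a 1,3-dipolar cycloaddition of an azomethine ylide to an alkene. Partner A is `[CH2-:3]/[N+:8](C)=[CH:5]/CC`, which bears C3, C5 and N8, and partner B is `[CH2:6]=[C:7](C)C`, which bears C6 and C7. Read off the drawing, C3 and C6 are bare methylene ends, C5 carries a hydrogen and an ethyl group, N8 carries a methyl group, and C7 carries two methyl groups. In partner A, N8 stands between C3 and C5. In partner B, a double bond joins C6 and C7. Neither partner contains a ring as drawn. The new bonds C3-C6 and C5-C7 form, so a five-membered ring closes in the product, made up of C3, N8, C5, C7 and C6.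

The forecaster reasoned that two new sigma bonds would replace pi bonding in both partners. It concluded that a step this exothermic should have an early transition state, with both new bonds still long. The forecaster judged partner A to be eager to react, since it saw no carbonyl or aryl group on C3 or C5. It reasoned that the two methyl groups on C7 would make partner B electron-rich too. The forecaster concluded that the orbital match should be mediocre, and that the barrier should pay for that. It expected no resistance at the two unsubstituted ends, and it thought of C3 as the more carbanion-like carbon of partner A. The bond C3-C6 should therefore be the shorter forming bond at the transition state. The forecaster reasoned that C5-C7 should stay longer, because an ethyl group and two methyl groups would gather around it.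

Now to the calculation, taken one question at a time. What sort of saddle point is there? The optimised structure carries a single imaginary frequency of 255i cm-1, and the path has a single stage.

Take the bond between the ethyl-bearing carbon and the carbon with two methyl groups. The transition state has C5-C7 measuring 2.56 Å at the transition state. The forecast of 2.60 Å for C5-C7 turned out 0.04 Å too long, which counts as a hit. The path ends with C5-C7 measuring 1.58 Å at the product end of the path.

Turn to the bond between the two methylene ends. The calculation has C3-C6 measuring 2.48 Å at the transition state. The forecast of 2.22 Å for C3-C6 turned out 0.26 Å too short. Its end point is C3-C6 measuring 1.54 Å at the product end of the path. Side by side, C5-C7 at the transition state, 2.56 Å, is longer than C3-C6, 2.48 Å.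

How far have the bonds come by electron count? By bond order is meant the Wiberg bond order in the IAO basis, by charge the IAO charge, at B3LYP-D3(BJ)/def2-SVP. For the two new bonds, the bond order of C5-C7 at the transition state, 0.21, and that of C3-C6, 0.25, are about the same. The bonds that were already there stand at a bond order of 1.66 for C7-C6 at the transition state, a bond order of 1.32 for C5-N8 and a bond order of 1.32 for C3-N8. Along the reaction motion, C5-C7 makes up 39% of the stretching of the two forming bonds in the imaginary mode, and C3-C6 makes up 61% of the stretching of the two forming bonds in the imaginary mode. Measured as progress, C5-C7 stands at 19% of its change in bond order at the transition state, and C3-C6 stands at 22% of its change in bond order. On average the two forming bonds stand at 21% of their change in bond order. C3-C6 and C5-C7 are about equally far along at the transition state. The blind forecast that the transition state would be early holds: the transition state is early.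

What do the two partners do to each other electronically? Between them, partner A has given up 0.12 e of charge at the transition state, and partner B has taken up 0.12 e of charge at the transition state. The frontier orbitals include the HOMO of partner A at -4.0 eV at B3LYP-D3(BJ)/def2-SVP and the HOMO of partner B at -6.7 eV at B3LYP-D3(BJ)/def2-SVP. Their empty counterparts are the LUMO of partner A at 0.0 eV at B3LYP-D3(BJ)/def2-SVP and the LUMO of partner B at 0.5 eV at B3LYP-D3(BJ)/def2-SVP. The gap from the HOMO of partner B to the LUMO of partner A at B3LYP-D3(BJ)/def2-SVP, 6.7 eV, is larger than the gap from the HOMO of partner A to the LUMO of partner B at B3LYP-D3(BJ)/def2-SVP, 4.5 eV.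

Energy comes last. The setting, unless another is named: enthalpy, ωB97M-V/def2-TZVP//B3LYP-D3(BJ)/def2-SVP, the gas phase, with a barrier measured from the separated molecules. Bending each partner into its transition-state shape has a price, and the electronic distortion energy of partner A at B3LYP-D3(BJ)/def2-SVP in the gas phase, 4.7 kcal/mol, and that of partner B, 5.1 kcal/mol, are about the same. Against that price stands an electronic interaction energy of -13.1 kcal/mol between the two distorted partners at the transition state at B3LYP-D3(BJ)/def2-SVP in the gas phase. Over the whole step the calculation arrives at a reaction energy that comes to -70.1 kcal/mol between the separate, relaxed molecules of the two sides, in enthalpy at ωB97M-V/def2-TZVP//B3LYP-D3(BJ)/def2-SVP in the gas phase. For the height of the pass there is a 3.7 kcal/mol barrier above the complex of the two partners, in enthalpy at ωB97M-V/def2-TZVP//B3LYP-D3(BJ)/def2-SVP in the gas phase. Then comes a 0.7 kcal/mol barrier above the separated molecules, in enthalpy at ωB97M-V/def2-TZVP//B3LYP-D3(BJ)/def2-SVP in the gas phase. The blind forecast of 14.0 kcal/mol for the barrier in enthalpy above the separated molecules at ωB97M-V/def2-TZVP//B3LYP-D3(BJ)/def2-SVP in the gas phase turned out 13.3 kcal/mol too high.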